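`F[C:5]([CH:3]=[CH2:4])=[CH2:7].C[C:6]#[C:9]C#N>>C[C:6]1=[C:9](C#N)[CH2:7][C:5](F)=[CH:3][CH2:4]1`

`C1CC1[C:5]([CH:3]=[CH2:4])=[CH2:7].C[C:6]#[C:9]C#N>>C[C:6]1=[C:9](C#N)[CH2:7][C:5](C2CC2)=[CH:3][CH2:4]1`

Each of the two reactions drawn here, read from left to right, is a Diels-Alder reaction with an alkyne as the dienophile.

What stays the same in the fluoro member and the cyclopropyl member: the alkyne, which has a methyl group on C6 and a cyano group on C9, and the diene chain, which runs C7, C5, C3, C4, with double bonds C5-C7 and C4-C3. Two bonds form in each reaction: C4-C6 and C7-C9. Nothing breaks outright. As drawn, C5-C7 drops to a single bond, C4-C3 drops to a single bond, C3-C5 rises to a double bond, and C6-C9 drops to a double bond. The one change is the group on C5: a fluorine atom in the fluoro member, a three-membered carbon ring attached through one of its carbons in the cyclopropyl member. Note where it sits: C5 is an inner carbon of the diene. It takes no new bond itself, and it stands next to C7, which does. Each product is a ring of six carbons, running C4, C6, C9, C7, C5, C3, with double bonds at C6-C9 and C3-C5. C4 and C7 are methylene carbons there, and the methyl, cyano and varied groups keep their carbons.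

The numbers compared are electronic energies at B3LYP-D3(BJ)/def2-SVP; no structure is optimised anew in the solvent model: the geometries are the gas-phase ones; the zero of both barriers is the separated molecules; gaps of 1.0 kcal/mol or less are left uncalled.

The barriers in the gas phase are 19.4 kcal/mol for the fluoro member and 16.4 kcal/mol for the cyclopropyl member; between the two lies a gap of 3.0 kcal/mol, the cyclopropyl member being the lower.

In a conductor-like polarizable continuum model of toluene the barrier is 19.2 kcal/mol for the fluoro member and 16.4 kcal/mol for the cyclopropyl member: the cyclopropyl member has the lower barrier, by 2.8 kcal/mol.

From the gas phase to the conductor-like model of toluene the fluoro member's barrier moves by -0.2 kcal/mol and the cyclopropyl member's by 0.0 kcal/mol; taken as the cyclopropyl member's barrier less the fluoro member's, the gap is -3.0 kcal/mol in the gas phase and -2.8 kcal/mol in the conductor-like model of toluene, a move of 0.2 kcal/mol.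

Across 210 counted pairs of 233 reactions in this class, a gap moves by 0.2 kcal/mol in the median where a barrier moves by 0.3 kcal/mol (sizes alone), and by 0.5 kcal/mol or less in eight pairs of ten; 135 of the pairs have a gap that is called in the gas phase: in the conductor-like model of toluene the order is kept in 126 of these, turned round in none and too close to call in 9; this pair is among those counted.

If a further pair of this class is in question, the gap in the gas phase stands for the gap in the conductor-like model of toluene, give or take 0.5 kcal/mol in eight cases of ten; a single barrier moves further, though by less than twice as much: 0.3 kcal/mol in the median against 0.2 kcal/mol; the 0.5 kcal/mol comes from the spread of the gaps' moves and says nothing of the error of the continuum model.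

With 0.2 kcal/mol, the move of this pair's gap lies within the allowance of 0.5 kcal/mol; and the order stands: the lower barrier is the cyclopropyl member's in the gas phase and in the conductor-like model of toluene.

How often such an estimate holds was counted on some computed cases of the class; for further cases it may hold less often.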